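`CC[S@H+:4][SiH2-:9]`

An ethyl group sits on the sulfur atom S4, which also bears the hydrogen H4 and is bonded to the silicon atom Si9, and Si9 has two hydrogens of its own: `CC[S@H+:4][SiH2-:9]>>CC[S:4][SiH3:9]`. The step drawn here, read from left to right, is a shift of a hydrogen from sulfur to silicon in the Lewis adduct of a silylene with a single thiol molecule, the second half of the insertion into the S-H bond, computed in the gas phase.

The left side is one molecule with two formal charges, positive on S4, which has three substituents, and negative on Si9, which has two hydrogens and S4 as its partners. The drawing of this molecule also fixes the configuration at S4. The right side is one neutral molecule, an ethyl silyl sulfide. In it S4 has two substituents, the ethyl group and Si9, and Si9 has S4 and three hydrogens, one of them the former H4. The Si9-H4 bond is new on the product side. The S4-H4 bond is gone, H4 having passed from sulfur to silicon.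

The energies are electronic, in the gas phase; a reaction energy is the difference between the reactant and the product, each at its lowest located minimum; the geometries come from B3LYP-D3(BJ)/def2-SVP and stay the same at both levels. This step's reaction energy reads -42.7 kcal/mol at B3LYP-D3(BJ)/def2-SVP and -44.1 kcal/mol at ωB97M-V/def2-TZVP, a shift of -1.4 kcal/mol. Within the class, over 141 counted steps, the median shift is -1.7 kcal/mol, with eight of ten between -2.5 kcal/mol and -0.9 kcal/mol; this step, one of those counted, lies inside that span. For a further step in this class, take 1.7 kcal/mol off the value at B3LYP-D3(BJ)/def2-SVP, and the result estimates that step's reaction energy at ωB97M-V/def2-TZVP; 0.8 kcal/mol is the margin, as far as that span reaches from the median; what the margin covers is the shift's spread among the counted steps, not the error of either level. For this step the rule yields -42.7 kcal/mol less 1.7 kcal/mol, that is -44.4 kcal/mol; at ωB97M-V/def2-TZVP the calculation gives -44.1 kcal/mol, 0.3 kcal/mol away, inside the margin; if the 1.7 kcal/mol is left out, the gap comes to 1.4 kcal/mol.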